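Two bonds have to be made in `CC[CH:3]=[N+:9]=[N-:1].COC[C:6](C)=[S:8]>>CC[C@@H:3]1[N:9]=[N:1][C@:6](C)(COC)[S:8]1`: C3-S8 and N1-C6. C3-N9 drops to a single bond, and S8-C6 drops to a single bond. The product `CC[C@@H:3]1[N:9]=[N:1][C@:6](C)(COC)[S:8]1` holds a five-membered ring of C3, N9, N1, C6 and S8. The step drawn here, read from left to right, is a 1,3-dipolar cycloaddition of a diazo compound to a thiocarbonyl group.

A sceptic asks what the phrase "the barrier" of this step refers to before accepting any number for it. Which kind of energy is meant: the bare electronic energy, or one that counts vibrations and temperature? From which zero is it counted: the separated molecules, or the complex that the two partners form? Does the choice of standard state move it?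

To fix a starting point, unless the sentence names something else, read every energy as electronic energy at ωB97M-V/def2-TZVP on geometries from B3LYP-D3(BJ)/def2-SVP in the gas phase and every barrier as measured from the separated molecules. On that footing the saddle point carries a barrier of 1.0 kcal/mol in electronic energy above the separated molecules at ωB97M-V/def2-TZVP//B3LYP-D3(BJ)/def2-SVP in the gas phase. What happens to the number when the zero moves to the complex? Counted from there, the same saddle point has a barrier of 6.3 kcal/mol in electronic energy above the complex of the two partners at ωB97M-V/def2-TZVP//B3LYP-D3(BJ)/def2-SVP in the gas phase.

Now the kind of energy. What does vibration at its lowest level do? With zero-point energy included, the step has a barrier of 2.8 kcal/mol in electronic energy with zero-point energy above the separated molecules at ωB97M-V/def2-TZVP//B3LYP-D3(BJ)/def2-SVP in the gas phase. And once thermal energy is counted? The step then shows a barrier of 2.1 kcal/mol in enthalpy above the separated molecules at ωB97M-V/def2-TZVP//B3LYP-D3(BJ)/def2-SVP in the gas phase.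

The free energy of activation is the difference in Gibbs energy between the saddle point and the starting molecules in their standard state. With harmonic vibrations, the calculation arrives at a barrier of 16.7 kcal/mol in free energy (harmonic, 1 atm) above the separated molecules at ωB97M-V/def2-TZVP//B3LYP-D3(BJ)/def2-SVP in the gas phase. What does the treatment of the low modes change? Treated after Grimme, they lead to a barrier of 16.6 kcal/mol in free energy (low modes after Grimme, 1 atm) above the separated molecules at ωB97M-V/def2-TZVP//B3LYP-D3(BJ)/def2-SVP in the gas phase.

The standard state is the last open question. The harmonic treatment, with the new standard state, brings a barrier of 14.8 kcal/mol in free energy (harmonic, 1 M) above the separated molecules at ωB97M-V/def2-TZVP//B3LYP-D3(BJ)/def2-SVP in the gas phase. The low modes after Grimme, with that same state, bring a barrier of 14.7 kcal/mol in free energy (low modes after Grimme, 1 M) above the separated molecules at ωB97M-V/def2-TZVP//B3LYP-D3(BJ)/def2-SVP in the gas phase.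

Does the method behind the geometries tell the same story in shifts? For that method, the barrier, counted from the separated molecules, rises by 1.8 kcal/mol when electronic energy with zero-point energy takes the place of electronic energy at B3LYP-D3(BJ)/def2-SVP in the gas phase. Under the same method, the barrier, counted from the separated molecules, rises by 13.8 kcal/mol when free energy (harmonic, 1 M) takes the place of electronic energy at B3LYP-D3(BJ)/def2-SVP in the gas phase.

Where does the step lead? The step has a reaction energy of -26.0 kcal/mol in electronic energy between the minima at the two ends of the path at B3LYP-D3(BJ)/def2-SVP in the gas phase. The step shows a reaction energy of -34.2 kcal/mol in electronic energy between the minima at the two ends of the path at ωB97M-V/def2-TZVP//B3LYP-D3(BJ)/def2-SVP in the gas phase.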